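The forecaster thought the two structures should be nearly equal in energy. I set them down: `CC[C:5]1=[CH:8][CH:6]=[CH:3][C@H:4]1[Si:1](C)(C)C>>CC[C:5]1=[CH:4][C@H:3]([Si:1](C)(C)C)[CH:6]=[CH:8]1`. I read the left side. A five-membered ring carries an ethyl group on C5 and a trimethylsilyl group on the saturated carbon C4. I read the right side. The same ring has its saturated carbon at C3, and silicon sits there now. C3 and C4 are neighbours. So Si1-C4 breaks and Si1-C3 forms. The double bonds shift with it. C4-C5 rises to a double bond. C6-C8 rises to a double bond. C3-C6 drops to a single bond. C8-C5 drops to a single bond. I commit to that reading. The step drawn here, read from left to right, is a [1,5]-sigmatropic shift of a silyl group around a cyclopentadiene ring.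

The forecaster reasoned that the two sides differed only in where the ethyl group sat relative to the saturated carbon. It concluded that the transition state should be central. Both bonds to silicon should be nearly equal in length there. The forecaster pictured a large and polarizable silicon bridging both ring carbons at once. It thought that long and weak bonds to carbon would keep the barrier easy to cross. Each bond should stretch beyond a normal silicon-carbon single bond and should stop short of rupture. The forecaster assumed, probably mistakenly since ethyl is a weak electron donor and the ring is partly negative, that the ethyl-bearing side should be slightly better at stabilizing the delocalized ring charge. The forecaster expected the forming bond Si1-C3 to be marginally longer than the breaking bond Si1-C4 for that reason.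

Now I turn to the calculation. The optimised saddle point has a single imaginary frequency of 296i cm-1, and the path runs in one stage.

I take the breaking bond. I begin with Si1-C4 at 1.94 Å at the reactant end of the path. Next comes Si1-C4 at 2.20 Å at the transition state. The forecast of 2.35 Å for Si1-C4 was 0.15 Å too long, which counts as a hit. Now the forming bond, read backwards along the path. The computed structure has Si1-C3 at 1.93 Å at the product end of the path. Back at the saddle point stands Si1-C3 at 2.18 Å at the transition state. The forecast of 2.38 Å for Si1-C3 was 0.20 Å too long.

How far has each bond come? By bond order is meant the Wiberg bond order in the IAO basis, by charge the IAO charge, at B3LYP-D3(BJ)/def2-SVP. The saddle point carries a bond order of 0.38 for Si1-C4 at the transition state and a bond order of 0.40 for Si1-C3. I convert these into progress: Si1-C4 has made 52% of its change in bond order, and Si1-C3 has made 50% of its change in bond order. On average the two forming and breaking bonds stand at 51% of their change in bond order, with a synchronicity of 0.98 at the transition state. I check the motion of the saddle point as well. Of the stretching of the two forming and breaking bonds in the imaginary mode, Si1-C4 makes up 51%. The blind forecast that the transition state would be central holds: the transition state is central. I set the two bonds side by side. At the transition state, Si1-C4 and Si1-C3 are about equally far along, and Si1-C3 at the transition state, 2.18 Å, and Si1-C4, 2.20 Å, are about the same.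

What about the ring? The bonds heading for double sit at a bond order of 1.34 for C4-C5 at the transition state and a bond order of 1.45 for C6-C8. The bonds heading for single sit at a bond order of 1.34 for C3-C6 and a bond order of 1.40 for C8-C5.

Charges next, taken atom by atom. At one ring terminus I find C4 with a charge of -0.36 e at the reactant end of the path and C4 with a charge of -0.25 e at the transition state. At the other I find C3 with a charge of -0.17 e at the reactant end of the path and C3 with a charge of -0.25 e at the transition state. The migrating atom has Si1 with a charge of 1.12 e at the reactant end of the path and Si1 with a charge of 1.14 e at the transition state.

That leaves the climb. Energies are given in electronic energy at M06-2X/def2-TZVP//B3LYP-D3(BJ)/def2-SVP in the gas phase, unless something else is named, and a barrier is counted from the reactant at its lowest located minimum. Does a continuum medium change the climb? Going from the gas phase to the SMD (solvation model based on density) continuum model of acetonitrile at B3LYP-D3(BJ)/def2-SVP, in electronic energy, moves the barrier, counted from the reactant at its lowest located minimum, by 0.1 kcal/mol, which counts as about the same. The second solvent gets the same test. Going from the gas phase to the SMD (solvation model based on density) continuum model of toluene at B3LYP-D3(BJ)/def2-SVP, in electronic energy, moves the barrier, counted from the reactant at its lowest located minimum, by 0.0 kcal/mol, which counts as about the same.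

Now the height itself. On the geometries optimised at B3LYP-D3(BJ)/def2-SVP, the saddle point's and those of the minima on both sides, the barrier in electronic energy above the reactant at its lowest located minimum in the gas phase comes to 15.7 kcal/mol at B3LYP-D3(BJ)/def2-SVP, 15.9 kcal/mol at B3LYP-D3(BJ)/def2-TZVP, 13.4 kcal/mol at PBE0-D3(BJ)/def2-SVP, 14.4 kcal/mol at ωB97M-V/def2-TZVP and 13.5 kcal/mol at M06-2X/def2-TZVP. The blind forecast of 14.0 kcal/mol for the barrier in electronic energy above the reactant at its lowest located minimum at M06-2X/def2-TZVP//B3LYP-D3(BJ)/def2-SVP in the gas phase was 0.5 kcal/mol too high, which counts as a hit.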